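`CC[N+:3](=[CH2:9])[O-:8].COC[N:4]=[CH2:7]`

The ring comes first. Five atoms: N3, C9, N4, C7, O8. I draw the ethyl member: `CC[N+:3](=[CH2:9])[O-:8].COC[N:4]=[CH2:7]>>CC[N:3]1[CH2:9][N:4](COC)[CH2:7][O:8]1`. N3, C9 and O8 come from the dipole `[CH2:9]=[N+:3]([O-:8])CC`. N4 and C7 come from the imine `[CH2:7]=[N:4]COC`. Two bonds form: C9-N4 and O8-C7. C9-N3 drops to a single bond. N4-C7 drops to a single bond.

Now the change. The ethyl group on N3 gives way to a (methoxycarbonyl)methyl group, in `[CH2:9]=[N+:3]([O-:8])CC(=O)OC`. The imine stays as it is. The new group sits on N3, a ring atom. N3 takes up no new bond. It is bonded to C9 and to O8, and each of those takes up one. So the change stands next to two bond-forming atoms. The ester group stands one methylene away from N3.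

Three things are open. What happens to the barrier? Do the new bonds change at the saddle point? Where does the step end?

I need energies now. Unless the sentence names something else, read every energy as electronic energy at ωB97M-V/def2-TZVP on geometries from B3LYP-D3(BJ)/def2-SVP in the gas phase and every barrier as measured from the separated molecules. In the calculation, from the (methoxycarbonyl)methyl member to the ethyl member the barrier in electronic energy above the separated molecules at ωB97M-V/def2-TZVP//B3LYP-D3(BJ)/def2-SVP in the gas phase goes up by 2.7 kcal/mol, from 5.1 kcal/mol to 7.8 kcal/mol.

I go to each member's transition state. I start with C9-N4. C9 is bonded to N3, and N4 comes from the imine. Then O8-C7. O8 is bonded to N3 too, and C7 comes from the imine. I fix the terms. Bond orders are Wiberg bond orders in the IAO basis and charges are IAO charges, at B3LYP-D3(BJ)/def2-SVP. I want the length of both bonds and the charges on C9, O8, N4 and C7. Side by side, the two members are about the same in the C9-N4 distance, the O8-C7 distance, the charge on C9, the charge on O8, the charge on N4 and the charge on C7, all at the transition state.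

Where on the path does the saddle point stand? The transition state is central in both members.

Now the end of the step. The ethyl member gives `CCN1CN(COC)CO1`. The (methoxycarbonyl)methyl member gives `COCN1CON(CC(=O)OC)C1`. I set each product against its starting molecules. The reaction energy in electronic energy between the separate, relaxed molecules of the two sides at ωB97M-V/def2-TZVP//B3LYP-D3(BJ)/def2-SVP in the gas phase for the (methoxycarbonyl)methyl member, -32.0 kcal/mol, is lower than that for the ethyl member, -27.3 kcal/mol.

Last, the method that made the geometries. The barrier in electronic energy above the separated molecules at B3LYP-D3(BJ)/def2-SVP in the gas phase for the (methoxycarbonyl)methyl member, 0.9 kcal/mol, is lower than that for the ethyl member, 3.8 kcal/mol.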